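`F[C:9]([CH:6]=[CH2:7])=[CH2:3].c1cc(C[CH:2]=[O:4])ccn1`

Start with what sits on the reacting atoms. The diene carries a fluorine on C9, an inner carbon, and C9 is also bonded to the methylene end C3. The other inner carbon, C6, carries a hydrogen and is bonded to the second methylene end, C7. The partner is an aldehyde: C2 is the carbonyl carbon and O4 its oxygen. C2 also bears a methylene group, and that group links it to a pyridine ring at the carbon opposite the ring nitrogen.

Drawn out, the step is `F[C:9]([CH:6]=[CH2:7])=[CH2:3].c1cc(C[CH:2]=[O:4])ccn1>>F[C:9]1=[CH:6][CH2:7][O:4][C@H:2](Cc2ccncc2)[CH2:3]1`.

The step drawn here, read from left to right, is a hetero-Diels-Alder reaction of a diene with a heterodienophile.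

Two bonds form. C3-C2 joins a methylene end of the diene to the carbonyl carbon, and C7-O4 closes the ring through oxygen. C2-O4 drops to a single bond, as do C3-C9 and C6-C7, while C9-C6 rises to a double bond. The drawn product is a six-membered ring holding one oxygen, with the fluorine still on C9 and the pyridine ring still hanging from C2 through its methylene group.

The saddle point and the minima on both sides were optimised at B3LYP-D3(BJ)/def2-SVP. The saddle point is an endo one, with the reacting atoms in a ring of six atoms. Every other level here is a single point on those geometries. Anyone planning this step wants a barrier, so the questions are plain. How high is it at the level of the geometries? What do the other levels give? And what energy does each level give for the ring product?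

For the energies, what follows is electronic energy at B3LYP-D3(BJ)/def2-SVP in the gas phase, with each barrier counted from the separated molecules, wherever nothing else is named.

Begin with the level that located the saddle point, where the calculation gives a 15.9 kcal/mol barrier at B3LYP-D3(BJ)/def2-SVP in the gas phase, in electronic energy, above the separated molecules. A single point with a different basis set gives a 14.9 kcal/mol barrier at B3LYP-D3(BJ)/6-31G(d)//B3LYP-D3(BJ)/def2-SVP in the gas phase, in electronic energy, above the separated molecules. A third basis set brings a 20.6 kcal/mol barrier at B3LYP-D3(BJ)/def2-TZVP//B3LYP-D3(BJ)/def2-SVP in the gas phase, in electronic energy, above the separated molecules. Last comes a single point under a second functional, with a 22.0 kcal/mol barrier at ωB97M-V/def2-TZVP//B3LYP-D3(BJ)/def2-SVP in the gas phase, in electronic energy, above the separated molecules.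

And the product end of the step? Taking the levels in the same order, the ring product comes out with a reaction energy of -28.7 kcal/mol at B3LYP-D3(BJ)/def2-SVP in the gas phase, in electronic energy, between the separate, relaxed molecules of the two sides. The next single point has a reaction energy of -28.5 kcal/mol at B3LYP-D3(BJ)/6-31G(d)//B3LYP-D3(BJ)/def2-SVP in the gas phase, in electronic energy, between the separate, relaxed molecules of the two sides. After it stands a reaction energy of -21.6 kcal/mol at B3LYP-D3(BJ)/def2-TZVP//B3LYP-D3(BJ)/def2-SVP in the gas phase, in electronic energy, between the separate, relaxed molecules of the two sides. The second functional closes the series with a reaction energy of -29.0 kcal/mol at ωB97M-V/def2-TZVP//B3LYP-D3(BJ)/def2-SVP in the gas phase, in electronic energy, between the separate, relaxed molecules of the two sides.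

Now back to the barrier, with the single points set against the level of the geometries. With B3LYP-D3(BJ)/def2-SVP as the reference, B3LYP-D3(BJ)/def2-TZVP//B3LYP-D3(BJ)/def2-SVP gives a barrier, counted from the separated molecules, that is 4.7 kcal/mol higher, in electronic energy in the gas phase. Then the second functional: with B3LYP-D3(BJ)/def2-SVP as the reference, ωB97M-V/def2-TZVP//B3LYP-D3(BJ)/def2-SVP gives a barrier, counted from the separated molecules, that is 6.1 kcal/mol higher, in electronic energy in the gas phase.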